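In the reaction drawn as `C/[CH:6]=[CH:1]/[CH-:7][N+:2]#[C:8]c1ccccc1F>>C[C@@H:6]1[CH:1]=[CH:7][N:2]=[C:8]1c1ccccc1F`, a methyl group sits on C6 and an ortho-fluorophenyl group on C8, the two carbons that become bonded. The step drawn here, read from left to right, is a 1,5-electrocyclisation of a C-vinyl nitrile ylide. The reactant is an open chain of five heavy atoms running C6, C1, C7, N2, C8, with the methyl group and the aryl group at its two ends. C6 and C1 share a double bond drawn trans, and each carries one hydrogen. C7 also carries one hydrogen and the formal negative charge, while N2 carries the formal positive charge and a triple bond to C8. The product is a neutral five-membered ring holding one nitrogen, N2, and four carbons. C8-C6 is the new bond, and it closes that ring. No bond between two atoms is lost. C1-C6 drops to a single bond, and C7-C1 rises to a double bond. The triple bond at N2 is drawn as a double bond to C8 in the product, and both formal charges are gone. C6 now carries four different groups, namely the methyl group, one hydrogen, C1 and C8, and the product is drawn with one configuration at this stereocentre. The energies are electronic, in the gas phase; reaction energies are differences between the reactant and the product, each at its lowest located minimum; the geometries come from B3LYP-D3(BJ)/def2-SVP and stay the same at both levels. This step's reaction energy is -45.1 kcal/mol at M06-2X/def2-TZVP and -49.0 kcal/mol at ωB97M-V/def2-TZVP: a shift of -3.9 kcal/mol. Over 145 counted steps of this class, the median shift is -3.9 kcal/mol and eight of ten fall between -4.3 kcal/mol and -3.1 kcal/mol; this step, one of those counted, lies inside that span. For a further step in this class, the reaction energy at ωB97M-V/def2-TZVP is estimated as the one at M06-2X/def2-TZVP less 3.9 kcal/mol, allowing 0.8 kcal/mol (how far that span reaches from its median); the margin tells how well the one level can stand in for the other in this class, not how accurate either is. On this step -45.1 kcal/mol less 3.9 kcal/mol gives -49.0 kcal/mol, which is the value computed at ωB97M-V/def2-TZVP to the tenth; if the 3.9 kcal/mol is left out, the gap comes to 3.9 kcal/mol.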